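How high is the barrier for `C=[C:3]([N:9]=[C:5]=C(C)C)[CH3:7]>>C=[C:3]=[N:9][C:5](=C(C)C)[CH3:7]`, and what does its transition state look like?

The forecaster pictured a methyl carbon travelling across a three-atom chain while the unsaturation would shift the other way. Let us read the drawing with that thought in mind. On the left, C3 carries a methylene group, the methyl carbon C7 and N9. N9 is double-bonded to C5, and C5 is double-bonded in turn to a carbon with two methyl groups. On the right, C7 is bonded to C5, and C3 keeps only its methylene group and N9. So C7-C3 breaks and C7-C5 forms, while C3-N9 rises to a double bond and N9-C5 drops to a single bond. At the transition state, C3, N9, C5 and C7 make a ring of four atoms.

The forecaster reasoned that a methyl group offered no lone pairs or pi system to help the move, so C7 would have to bridge two centres at once. It concluded that this bridging carbon would make the shift a costly one. The forecaster judged that the two ends would be very much alike electronically, so the step should lie close to thermoneutral. With the two ends so balanced, the transition state should stand roughly midway between the two bonding arrangements. Both C7-C3 and C7-C5 should be stretched beyond a normal single bond and stay close to equal, with C7-C3 a bit the shorter.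

Now let us go to the calculation and take one item at a time. Its ground rules come with it: the level is ωB97M-V/def2-TZVP//B3LYP-D3(BJ)/def2-SVP in the gas phase and the energies are given in electronic energy, unless something else is named; a barrier is counted from the minimum at the reactant end of the path. Take the two ends of the path to begin with, where the calculation finds a reaction energy of -2.2 kcal/mol in electronic energy between the minima at the two ends of the path at ωB97M-V/def2-TZVP//B3LYP-D3(BJ)/def2-SVP in the gas phase. The climb between them comes out as a barrier in electronic energy above the minimum at the reactant end of the path at ωB97M-V/def2-TZVP//B3LYP-D3(BJ)/def2-SVP in the gas phase that comes to 94.0 kcal/mol. The blind forecast of 52.0 kcal/mol for the barrier in electronic energy above the minimum at the reactant end of the path at ωB97M-V/def2-TZVP//B3LYP-D3(BJ)/def2-SVP in the gas phase lies 42.0 kcal/mol under the calculated value.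

Next, the bond that breaks. The starting structure has C7-C3 measuring 1.50 Å at the reactant end of the path, and the optimised structure of the saddle point has C7-C3 measuring 1.98 Å at the transition state. The forecast of 1.97 Å for C7-C3 is 0.01 Å shorter than the calculated value and counts as a hit.

The bond that forms is the mirror question. The finished product has C7-C5 measuring 1.51 Å at the product end of the path, and the saddle point has C7-C5 measuring 2.03 Å at the transition state. The forecast of 2.05 Å for C7-C5 is 0.02 Å longer than the calculated value and counts as a hit.

Lengths tell only part of the story, so let us look at the electrons as well. For this part, the bond orders are of Wiberg's kind, in the IAO basis and the charges are IAO charges, at B3LYP-D3(BJ)/def2-SVP. The two bonds to the methyl carbon show C7-C5 with a bond order of 0.47 at the transition state and C7-C3 with a bond order of 0.46. Along the chain through nitrogen we find C3-N9 with a bond order of 1.45 and N9-C5 with a bond order of 1.43. For the methyl carbon itself, the charges run from a charge of -0.40 e on C7 at the reactant end of the path to a charge of -0.49 e on C7 at the transition state. Its old partner runs from a charge of 0.12 e on C3 at the reactant end of the path to a charge of 0.21 e on C3 at the transition state, and its new partner from a charge of 0.16 e on C5 at the reactant end of the path to a charge of 0.18 e on C5 at the transition state.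

Now we can ask how far the change has come. C7-C5 stands at 46% of its change in bond order, and C7-C3 stands at 55% of its change in bond order. The two forming and breaking bonds have made 50% of their change in bond order on average, and the calculation assigns the step a synchronicity of 0.91 at the transition state. Along the path the bonds change in one stage. On the place of the saddle point along this path, the blind forecast that the transition state would be central holds: the transition state is central.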